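`C1C[N+:6]([O-:1])=[CH:9]C1.CCS(=O)(=O)[C:8]#[N:4]`

Five atoms form the ring in which the bonds change: O1, N6, C9, N4 and C8. Three of them, O1, N6 and C9, belong to one molecule, and the other two, N4 and C8, belong to its partner. The reaction as drawn is `C1C[N+:6]([O-:1])=[CH:9]C1.CCS(=O)(=O)[C:8]#[N:4]>>CCS(=O)(=O)[C:8]1=[N:4][C@@H:9]2CCC[N:6]2[O:1]1`.

What kind of step is this? The step drawn here, read from left to right, is a 1,3-dipolar cycloaddition of a nitrone to a nitrile.

The nitrone is itself a ring, closed from C9 back to N6 by three methylene groups. N6 carries a formal positive charge, is doubly bonded to C9 and bears O1, which carries a formal negative charge. In the nitrile, C8 is triply bonded to N4, and its remaining bond goes to the sulfur of the ethylsulfonyl group.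

Each new bond joins one end of the stretch O1, N6, C9 to one end of the pair N4, C8: O1 goes to C8, and C9 goes to N4. Two bonds form, C9-N4 and O1-C8. C9-N6 drops to a single bond, and N4-C8 is drawn as a double bond in the product. N4 ends with two bonds to C8 and one to C9, while C8 ends with one bond to O1, two to N4 and one to sulfur. The product holds two rings that share C9 and N6, and its drawing has no formal charges.

For what comes next, unless something else is named, an energy here is an electronic energy at B3LYP-D3(BJ)/def2-SVP in the gas phase, and a barrier is counted from the complex of the two partners. The charges are IAO charges and the bond orders are of Wiberg's kind, in the IAO basis.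

Along the path, the atoms to watch are C9 and N4 on one side of the ring, and O1 and C8 on the other. At 3% of the stretch of the path in which the bonds change the electronic energy at B3LYP-D3(BJ)/def2-SVP in the gas phase is 4.1 kcal/mol above the complex of the two partners, with C9-N4 at 2.58 Å (bond order 0.06), O1-C8 at 2.37 Å (0.10).

Where does the transition state lie? The transition state comes at 50% of the stretch of the path in which the bonds change.

How far have the bond changes come there? Judged by how far the bond changes have come, the transition state is early.

How high does the transition state stand? The calculation finds a barrier in electronic energy above the complex of the two partners at B3LYP-D3(BJ)/def2-SVP in the gas phase that comes to 14.0 kcal/mol. Beside it stands a barrier in electronic energy above the complex of the two partners at ωB97M-V/def2-TZVP//B3LYP-D3(BJ)/def2-SVP in the gas phase that comes to 14.7 kcal/mol.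

Along the path the bonds change in one stage.

The same two pairs of atoms, C9 with N4 and O1 with C8, are the ones to look at again on the far side of the transition state. At 74% of the stretch of the path in which the bonds change the electronic energy at B3LYP-D3(BJ)/def2-SVP in the gas phase is 3.2 kcal/mol above the complex of the two partners, with C9-N4 at 1.82 Å (bond order 0.71), O1-C8 at 1.48 Å (0.87). At 74% of that stretch the path is not yet at its end: the energy there lies 20.6 kcal/mol above the minimum at the product end of the path. The whole step carries a -17.4 kcal/mol reaction energy in electronic energy between the minima at the two ends of the path at B3LYP-D3(BJ)/def2-SVP in the gas phase.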